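`CC[CH:5]=[N+:7]=[N-:3].C/[CH:8]=[CH:4]\C=O`

On the left, an ethyl group and a hydrogen sit on C5 of the diazo compound. C5 is joined by a double bond to N7, which carries a positive formal charge, and N7 is joined to the terminal N3, which carries a negative formal charge. In the alkene, a methyl group and a hydrogen sit on C8, while a carbonyl group and a hydrogen sit on C4; the methyl group and the carbonyl group stand on the same side of the double bond C4-C8 as drawn. The reaction as drawn is `CC[CH:5]=[N+:7]=[N-:3].C/[CH:8]=[CH:4]\C=O>>CC[C@H:5]1[N:7]=[N:3][C@H:8](C)[C@@H:4]1C=O`.

The step drawn here, read from left to right, is a 1,3-dipolar cycloaddition of a diazo compound to an alkene.

Reading the two sides, two bonds form: C5-C4 and N3-C8. They link the two molecules into a ring of five atoms that runs through C5, N7, N3, C8 and C4. C5-N7 drops to a single bond, and so does C4-C8. The ethyl group stays on C5, the methyl group on C8 and the carbonyl group on C4, and these three ring carbons are stereocentres as drawn.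

Now the path. Here the level is B3LYP-D3(BJ)/def2-SVP in the gas phase, energies are told in electronic energy and a barrier is measured from the complex of the two partners, save where something else is named. Charges are IAO charges and bond orders are Wiberg bond orders in the IAO basis. How far apart do C5 and C4 stand at the opening point, and N3 and C8? 1% into the stretch of the path in which the bonds change, the electronic energy at B3LYP-D3(BJ)/def2-SVP in the gas phase stands at 5.4 kcal/mol above the complex of the two partners; C5-C4 is 2.72 Å long (bond order 0.04), N3-C8 is 2.59 Å long (0.07).

Where does the transition state lie? The transition state comes at 43% of the stretch of the path in which the bonds change. The reacting atoms form a ring of five atoms in the transition state, and the carbonyl group on C4 is s-trans, with its oxygen on the side of its bond to C4 away from the double bond C4-C8. How high does it stand? The calculation finds a barrier of 14.4 kcal/mol in electronic energy above the complex of the two partners at B3LYP-D3(BJ)/def2-SVP in the gas phase. Next to it stands a barrier of 15.5 kcal/mol in electronic energy above the complex of the two partners at ωB97M-V/def2-TZVP//B3LYP-D3(BJ)/def2-SVP in the gas phase.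

How far have the two forming bonds come by the transition state? Early or late is judged here by the bond orders: on average the two forming bonds have come 34% of their way at the transition state (early under 40%, late over 60%), which makes it early; the place on the way, in per cent of the stretch, is a second measure. Which of C5-C4 and N3-C8 has come further at that point? At the transition state, N3-C8 and C5-C4 are about equally far along.

Do C5-C4 and N3-C8 change together along the path, or one after the other? Along the path N3-C8 and C5-C4 change together. N3-C8 reaches half of its change at 53% of the stretch of the path in which the bonds change, and C5-C4 reaches half of its change at 56% of that stretch. The path runs in one stage.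

Look once more at C5-C4 and N3-C8, at the closing point of the stretch. 98% into the stretch of the path in which the bonds change, the electronic energy at B3LYP-D3(BJ)/def2-SVP in the gas phase stands at 18.0 kcal/mol below the complex of the two partners; C5-C4 is 1.63 Å long (bond order 0.90), N3-C8 is 1.60 Å long (0.90).

From the point at 98% of that stretch the energy has 7.0 kcal/mol yet to fall to the minimum at the product end of the path. The step carries a -25.0 kcal/mol reaction energy in electronic energy between the minima at the two ends of the path at B3LYP-D3(BJ)/def2-SVP in the gas phase. This step's reaction energy is better taken from ωB97M-V/def2-TZVP, which on the same geometries gives -34.1 kcal/mol.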